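The reaction as drawn, `C/[N+:7]([CH2-:3])=[CH:5]/C#N.C1CC1[CH:8]=[CH2:6]>>C[N:7]1[CH2:3][C@@H:8](C2CC2)[CH2:6][C@H:5]1C#N`, puts a cyano group on C5, a methyl group on N7 and a cyclopropyl group on C8, while C3 and C6 are unsubstituted methylene ends. The step drawn here, read from left to right, is a 1,3-dipolar cycloaddition of an azomethine ylide to an alkene.

The azomethine ylide is `C/[N+:7]([CH2-:3])=[CH:5]/C#N`. Its reacting atoms form the chain C3, N7, C5. N7 carries the methyl group and a formal positive charge, and a double bond joins it to C5. C3 carries two hydrogens and a formal negative charge. C5 carries one hydrogen and the cyano group, whose carbon is bonded directly to this reacting atom.

The alkene is `C1CC1[CH:8]=[CH2:6]`, a vinyl group attached to a cyclopropane ring. C6 is its methylene end, with two hydrogens. C8 carries one hydrogen and the cyclopropyl group, so a ring carbon stands right next to this reacting atom. The cyclopropane ring has three carbon atoms, and it appears intact in the product.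

Two bonds form in the same step. C5-C6 joins the cyano-bearing carbon of the ylide to the methylene end of the alkene. C3-C8 joins the methylene end of the ylide to the cyclopropyl-bearing carbon of the alkene. C6-C8 drops to a single bond. The carbon-nitrogen double bond of the ylide appears as a single bond in the product, and the formal charges on N7 and C3 are gone.

The product is `C[N:7]1[CH2:3][C@@H:8](C2CC2)[CH2:6][C@H:5]1C#N`, a pyrrolidine: a five-membered ring made up of N7, C3, C8, C6 and C5. Around this ring, N7 keeps its methyl group, C5 keeps its cyano group and its hydrogen, and C8 keeps its cyclopropyl group and its hydrogen. C3 and C6 are ring methylene groups. C5 and C8 are drawn as stereocentres, with C6 between them. The transition state of this step has the exo shape.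

Counted from the complex of the two partners, the energies are electronic, at B3LYP-D3(BJ)/def2-SVP in the gas phase; how far a bond has come is measured by the share made of its change in Wiberg bond order from end to end of the path. 5.7 kcal/mol up to the saddle point, -46.1 kcal/mol from end to end of the path. The saddle point in numbers: C5-C6 2.47 Å (bond order 0.26) and C3-C8 2.30 Å (bond order 0.32). There the two forming bonds have come 28% of their way on the mean; in its class, 258 steps computed alike, the median is 27% and eight of ten lie between 20% and 30%: this step lies inside that span. These steps split at their median reaction energy, -43.0 kcal/mol: the more downhill half has its saddle points at a median of 26%, the other half at 27%: within a point of each other: in this class the two halves do not part; this step is of the more downhill half. The 87 classes computed alike, cut in three by their median reaction energies: in the most downhill third (-107.9 kcal/mol to -31.5 kcal/mol) the classes' saddle points lie at a median of 27%, in the middle third at 39%, in the third at the uphill end (-9.5 kcal/mol to +39.7 kcal/mol) at 51%; this step's class, at -43.0 kcal/mol, is of the first third; for related steps textbooks know this direction, the more downhill the earlier the saddle point, as the Hammond postulate. In this step's class the bonds have come within 7 points of the class's median in eight of ten or more of the steps: so much to allow for on a next step of the class. For steps of this kind the more reliable ωB97M-V/def2-TZVP puts the reaction energy about 9 kcal/mol lower than B3LYP-D3(BJ)/def2-SVP does, which would make it about -55 kcal/mol for this step. At ωB97M-V/def2-TZVP the median reaction energy for this step's class would be about -52 kcal/mol in place of -43.0 kcal/mol.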